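`COC(=O)[CH:3]=[N+:1]=[N-:8].CC(=O)OC[C:6]#[C:4]C`

One group is swapped and nothing else: the methoxycarbonyl group on C3 of the diazo compound `COC(=O)C=[N+]=[N-]` gives way to the ethyl group of `CCC=[N+]=[N-]`. Both meet the same alkyne, `CC#CCOC(C)=O`. Drawn with atom labels for the methoxycarbonyl member, the reaction is `COC(=O)[CH:3]=[N+:1]=[N-:8].CC(=O)OC[C:6]#[C:4]C>>COC(=O)[C@H:3]1[N:1]=[N:8][C:4](C)=[C:6]1COC(C)=O`.

Read it as you would any scheme. C3 carries one hydrogen and the varied group, and it is bonded to N1, with N8 at the end of the diazo unit. In the alkyne, C6 holds the acetate side chain and C4 holds a methyl group. C3-C6 forms and N8-C4 forms, and a ring of five atoms closes: C3, N1, N8, C4 and C6. C3-N1 drops to a single bond and C6-C4 drops to a double bond. The swapped group sits directly on C3, an atom that gains a bond. N8 gains a bond too, at the other end of the diazo unit.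

What does a swap on that carbon do to the barrier? Does it touch the bond at C3 alone, or the bond at N8 as well? What charge sits on these two atoms as the ring closes?

The barrier comes before anything else. For the energies here, unless something else is named, an energy here is an electronic energy at ωB97M-V/def2-TZVP on geometries from B3LYP-D3(BJ)/def2-SVP in the gas phase and a barrier is counted from the separated molecules. In the calculation, going from the methoxycarbonyl member to the ethyl member lowers the barrier in electronic energy above the separated molecules at ωB97M-V/def2-TZVP//B3LYP-D3(BJ)/def2-SVP in the gas phase by 4.3 kcal/mol, from 17.8 kcal/mol to 13.5 kcal/mol. A second pair of figures stands beside those: the barrier in electronic energy above the separated molecules at B3LYP-D3(BJ)/def2-SVP in the gas phase for the methoxycarbonyl member, 12.5 kcal/mol, is higher than that for the ethyl member, 9.0 kcal/mol.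

Now open up each transition state. For what comes next, bond orders are Wiberg bond orders in the IAO basis and charges are IAO charges, at B3LYP-D3(BJ)/def2-SVP. The group sits on C3. The bond to ask about next is C3-C6, with its partner N8-C4 beside it: has one of the two run ahead? C3-C6 and N8-C4 are about equally far along at the transition state of the methoxycarbonyl member. How evenly do the bonds change across the pair? Set side by side, the synchronicity at the transition state of the ethyl member, 0.88, is smaller than that at the transition state of the methoxycarbonyl member, 0.96. The two members are about the same in the mean share of their change in bond order that the two forming bonds have made, the charge on C6 and the charge on C4, all at the transition state. Along the path, the transition state is early in both members.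

Where does each step end? Each closes its five-membered ring, and the calculation sets the two ends against each other: the reaction energy in electronic energy between the separate, relaxed molecules of the two sides at ωB97M-V/def2-TZVP//B3LYP-D3(BJ)/def2-SVP in the gas phase for the ethyl member, -61.5 kcal/mol, is lower than that for the methoxycarbonyl member, -51.9 kcal/mol.

Back to the two atoms of the diazo unit that gain the new bonds. What charge does C3 carry with each group on it? In the optimised structures, the charge on C3 at the transition state of the ethyl member, -0.13 e, is more positive than that at the transition state of the methoxycarbonyl member, -0.18 e. And N8, at the other end? The charge on N8 at the transition state of the methoxycarbonyl member, -0.07 e, is more positive than that at the transition state of the ethyl member, -0.12 e. Does the charge on N8 go along with the barrier in this pair?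

In this pair the lower barrier in electronic energy above the separated molecules at ωB97M-V/def2-TZVP//B3LYP-D3(BJ)/def2-SVP in the gas phase goes with the more negative charge on N8 at the transition state.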